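`[CH3:7][OH:9].CC(C)(c1ccco1)[CH:2]=[O:5]>>[CH2:7]=[O:9].CC(C)(c1ccco1)[CH2:2][OH:5]`

`[CH3:7][OH:9].CC(C)(c1ccccn1)[CH:2]=[O:5]>>[CH2:7]=[O:9].CC(C)(c1ccccn1)[CH2:2][OH:5]`

Taken from left to right as drawn, the one reaction is an uncatalysed transfer of two hydrogens from an alcohol to a carbonyl group and so is the other.

One swap separates the structures: the 2-furyl member carries a 2-furyl group where the 2-pyridyl member carries a 2-pyridyl group. That trades a five-membered ring with one oxygen for a six-membered ring with one nitrogen, each attached through the ring carbon next to its ring oxygen or ring nitrogen.

Left-hand side, both members: methanol plus an aldehyde whose carbonyl carbon C2 is bonded to a quaternary carbon holding two methyl groups and the ring. Right-hand side, both members: formaldehyde plus the primary alcohol on that same carbon skeleton.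

New on the right: H7-C2 and H9-O5. Gone from the left: H7-C7 and O9-H9. C2-O5 drops to a single bond, and C7-O9 rises to a double bond.

Where the swapped ring sits: on no atom whose bonds change, but on a neighbour of one. On the left-hand side the quaternary carbon stands between the ring and the aldehyde carbon C2. On the right-hand side that carbon stands between the ring and C2, now the alcohol carbon. C7 and O9 belong to the other molecule on both sides.

The structures of reactants and products were optimised once, in the gas phase, and both media use them; the four reaction energies are electronic energies, computed at B3LYP-D3(BJ)/def2-SVP; a difference of 1.0 kcal/mol or less is too close to call; above that, the lower reaction energy is the more negative or less positive one; both reaction energies are defined alike: the difference between the separate, relaxed molecules of the two sides, with the left-hand side subtracted.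

In the gas phase, 2.7 kcal/mol is computed as the reaction energy of the 2-furyl member, 0.4 kcal/mol as that of the 2-pyridyl member; the two differ by 2.3 kcal/mol, with the 2-pyridyl member the lower.

The 2-furyl member has a reaction energy of 3.4 kcal/mol in a conductor-like polarizable continuum model of toluene, the 2-pyridyl member one of 0.9 kcal/mol, so that the 2-pyridyl member lies 2.5 kcal/mol lower.

Run the 2-pyridyl member's reaction forwards and the 2-furyl member's backwards, on paper: the energy of that exchange is the 2-pyridyl member's reaction energy less the 2-furyl member's.

The step from the gas phase to the conductor-like model of toluene changes the reaction energy of the 2-furyl member by +0.7 kcal/mol and that of the 2-pyridyl member by +0.5 kcal/mol; with its sign, the difference is -2.3 kcal/mol before and -2.5 kcal/mol after the change, 0.2 kcal/mol apart.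

In this class, where 242 pairs of 215 reactions are counted, this change of medium shifts a reaction energy by 0.5 kcal/mol and the difference within a pair by 0.3 kcal/mol, median sizes; in eight pairs out of ten the difference changes by at most 0.6 kcal/mol; a lower member is named in the gas phase in 153 pairs; in the conductor-like model of toluene that member stays lower in 146, gives way in none, and the call is too close in 7; this pair is part of that count.

Given a further pair from this class, the difference in the conductor-like model of toluene can be put equal to the one in the gas phase, a rule that is off by 0.6 kcal/mol or less eight times out of ten; the ranking is kept in 146 of 153 ranked pairs; single reaction energies are shifted more, but less than twice as much: 0.5 kcal/mol against 0.3 kcal/mol in the median; agreement between the two settings is counted; the accuracy of the continuum model is a separate matter.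

For this pair the rule is off by 0.2 kcal/mol, a miss within the 0.6 kcal/mol that covers eight pairs in ten; the ranking is the same both times: the 2-pyridyl member lies lower in the gas phase and in the conductor-like model of toluene.

How often such an estimate holds was counted on some computed cases of the class; for further cases it may hold less often.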